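In `C[c:5]1[cH:4][cH:3]oc(=O)[cH:2]1.C[C:8]#[C:6]C>>C[C:5]1=[CH:4][C@@H:3]2OC(=O)[C@H:2]1[C:8](C)=[C:6]2C`, the six-membered ring has C3 bonded to the ring oxygen and C2 bonded to the ring carbonyl carbon, and C5 next to C2 carries a methyl group. In the alkyne, C6 and C8 each carry a methyl group. As drawn, from left to right, this step is a Diels-Alder reaction of a 2-pyrone with an alkyne. Two bonds form, C2-C8 and C3-C6. The ester unit stays in the product as a bridge between C2 and C3, and the product has double bonds at C5-C4 and C8-C6.

The forecaster reasoned that the ring ester group would leave the diene somewhat electron-poor. The alkyne, with only its two methyl groups, should offer no strong donor-acceptor pairing. The forecaster argued that an alkyne should be a poorer partner than an alkene, because its pi system should be less polarizable and its carbons should have to bend considerably. The methyl group on C5 was expected to help only slightly. The forecaster reasoned that two sigma bonds replacing two pi bonds should release energy. It expected less release than with an open-chain diene, since the ring should give up its delocalization and the product should be a bridged bicycle.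

Unless something else is named, an energy here is an electronic energy at ωB97M-V/def2-TZVP on geometries from B3LYP-D3(BJ)/def2-SVP in the gas phase, and a barrier is counted from the separated molecules. For this saddle point the calculation gives a 26.3 kcal/mol barrier in electronic energy above the separated molecules at ωB97M-V/def2-TZVP//B3LYP-D3(BJ)/def2-SVP in the gas phase. The blind forecast of 30.0 kcal/mol for the barrier in electronic energy above the separated molecules at ωB97M-V/def2-TZVP//B3LYP-D3(BJ)/def2-SVP in the gas phase lies 3.7 kcal/mol over the calculated value.

Zero-point energy enters next, with a 27.5 kcal/mol barrier in electronic energy with zero-point energy above the separated molecules at ωB97M-V/def2-TZVP//B3LYP-D3(BJ)/def2-SVP in the gas phase. Enthalpy comes after that, with a 26.7 kcal/mol barrier in enthalpy above the separated molecules at ωB97M-V/def2-TZVP//B3LYP-D3(BJ)/def2-SVP in the gas phase.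

The quantity that enters the rate constant is the difference between the saddle point and the starting molecules once thermal terms at a stated temperature and standard state are included. The harmonic treatment returns a 40.0 kcal/mol barrier in free energy (harmonic, 1 atm) above the separated molecules at ωB97M-V/def2-TZVP//B3LYP-D3(BJ)/def2-SVP in the gas phase. A change of standard state gives a 38.1 kcal/mol barrier in free energy (harmonic, 1 M) above the separated molecules at ωB97M-V/def2-TZVP//B3LYP-D3(BJ)/def2-SVP in the gas phase. With the low modes treated as well, the result is a 38.1 kcal/mol barrier in free energy (low modes after Grimme, 1 M) above the separated molecules at ωB97M-V/def2-TZVP//B3LYP-D3(BJ)/def2-SVP in the gas phase.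

The same geometries serve for the other levels: the barrier in electronic energy above the separated molecules in the gas phase, always with the saddle point and the minima on both sides as optimised at B3LYP-D3(BJ)/def2-SVP, comes to 22.2 kcal/mol at B3LYP-D3(BJ)/def2-SVP, 25.0 kcal/mol at M06-2X/6-311+G(d,p), 23.8 kcal/mol at M06-2X/6-31G(d), 22.4 kcal/mol at PBE0-D3(BJ)/def2-TZVP and 26.3 kcal/mol at ωB97M-V/def2-TZVP. Set against the level of the geometries, in electronic energy in the gas phase, the change from B3LYP-D3(BJ)/def2-SVP to M06-2X/6-311+G(d,p)//B3LYP-D3(BJ)/def2-SVP raises the barrier, counted from the separated molecules, by 2.8 kcal/mol.

The step ends in the bridged bicycle. The path shows a reaction energy in electronic energy between the minima at the two ends of the path at ωB97M-V/def2-TZVP//B3LYP-D3(BJ)/def2-SVP in the gas phase that comes to -32.2 kcal/mol. The separated molecules show a reaction energy in electronic energy between the separate, relaxed molecules of the two sides at ωB97M-V/def2-TZVP//B3LYP-D3(BJ)/def2-SVP in the gas phase that comes to -36.8 kcal/mol. The blind forecast of -23.0 kcal/mol for the reaction energy in electronic energy between the separate, relaxed molecules of the two sides at ωB97M-V/def2-TZVP//B3LYP-D3(BJ)/def2-SVP in the gas phase lies 13.8 kcal/mol over the calculated value.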